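`C1CC1[CH2:8][OH:6].C[CH:7]=[O:1]`

H8-C7 and H6-O1 have to be made, and H8-C8 and O6-H6 have to be broken, in `C1CC1[CH2:8][OH:6].C[CH:7]=[O:1]>>C1CC1[CH:8]=[O:6].C[CH2:7][OH:1]`. The step drawn here, read from left to right, is an uncatalysed transfer of two hydrogens from an alcohol to a carbonyl group.

The alcohol `[OH:6][CH2:8]C1CC1` holds a three-membered carbon ring. That ring is attached at C8, which also bears O6, H8 and a second hydrogen. O6 bears H6 and is singly bonded to C8. The carbonyl compound `C[CH:7]=[O:1]` has a methyl group on C7, and C7 is doubly bonded to O1. H8 passes from carbon to carbon, from C8 to C7. H6 passes from oxygen to oxygen, from O6 to O1. On the right of the drawing stand `[O:6]=[CH:8]C1CC1` and `C[CH2:7][OH:1]`. There C8-O6 rises to a double bond and C7-O1 drops to a single bond. The ring on C8 and the methyl group on C7 are drawn alike on both sides.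

Energies and bond orders now give the path its measure. Barriers are counted from the complex of the two partners; unless something else is named they are given in electronic energy, in the gas phase, at B3LYP-D3(BJ)/def2-SVP. By bond order is meant the Wiberg bond order in the IAO basis.

Where do H8 and H6 stand near the start of the stretch in which the bonds change? In the calculation, at 1% of the stretch of the path in which the bonds change the electronic energy at B3LYP-D3(BJ)/def2-SVP in the gas phase is 11.1 kcal/mol above the complex of the two partners, with H8-C7 at 1.91 Å (bond order 0.05), H6-O1 at 1.66 Å (0.10), H8-C8 at 1.11 Å (0.89), O6-H6 at 0.98 Å (0.77).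

Where does the transition state lie on that stretch? The transition state lies at 51% of the stretch of the path in which the bonds change.

How high is the barrier? The calculation gives a barrier of 28.8 kcal/mol in electronic energy above the complex of the two partners at B3LYP-D3(BJ)/def2-SVP in the gas phase. Beside it stands a barrier of 34.4 kcal/mol in electronic energy above the complex of the two partners at ωB97M-V/def2-TZVP//B3LYP-D3(BJ)/def2-SVP in the gas phase.

What are the distances from H8 to C7 and C8, and from H6 to O1 and O6, at the transition state? At 51% of the stretch of the path in which the bonds change the electronic energy at B3LYP-D3(BJ)/def2-SVP in the gas phase is 28.8 kcal/mol above the complex of the two partners, with H8-C7 at 1.35 Å (bond order 0.46), H6-O1 at 1.21 Å (0.42), H8-C8 at 1.34 Å (0.47), O6-H6 at 1.18 Å (0.45).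

How far along are H8-C7, H6-O1, H8-C8 and O6-H6 at the transition state? The four forming and breaking bonds have made 49% of their change in bond order at the transition state, on average: by that measure (under 40% early, over 60% late) it is central; where it lies on the way, in per cent of the stretch, is another measure. H8-C7, H6-O1, H8-C8 and O6-H6 are about equally far along at the transition state. Along the path the bonds change in one stage.

The atoms to look at next are the former H8 on C7 and the former H6 on O1, the pairs that the drawing joins on its right side. Near the close of the stretch, the calculation finds that at 99% of the stretch of the path in which the bonds change the electronic energy at B3LYP-D3(BJ)/def2-SVP in the gas phase is 7.7 kcal/mol above the complex of the two partners, with H8-C7 at 1.11 Å (bond order 0.89), H6-O1 at 0.98 Å (0.77), H8-C8 at 1.93 Å (0.05), O6-H6 at 1.63 Å (0.11).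

At 99% of that stretch the path is not yet at its end: the energy there lies 11.3 kcal/mol above the minimum at the product end of the path. The step as drawn has a reaction energy of -3.6 kcal/mol in electronic energy between the minima at the two ends of the path at B3LYP-D3(BJ)/def2-SVP in the gas phase.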